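Notes to self, one step, one saddle point. As drawn: `CC(=O)[N-:4][N+:3](C)=[CH2:5].Clc1cccc([C:2]#[CH:8])c1>>CC(=O)[N:4]1[N:3](C)[CH2:5][C:2](c2cccc(Cl)c2)=[CH:8]1`. Start with the first partner. N4 carries the formal negative charge and an acetyl group. N3 next to it carries the formal positive charge and a methyl group, and C5 is a methylene end joined to N3 by a double bond. In the alkyne, C8 is the terminal carbon with its hydrogen, and C2 bears the chlorophenyl ring, with the chlorine meta to the alkyne. Reading across the arrow, C5-C2 and N4-C8 are the two new bonds. C5-N3 drops to a single bond, and C2-C8, triple in the alkyne, is drawn double in the product. The product holds a five-membered ring with both nitrogens in it.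

As drawn, from left to right, this step is a 1,3-dipolar cycloaddition of an azomethine imine to an alkyne.

What do I write down as the barrier of this step? How high is the saddle point, counted from where, and with which method? Unless something else is named, an energy here is an electronic energy at ωB97M-V/def2-TZVP on geometries from B3LYP-D3(BJ)/def2-SVP in the gas phase and a barrier is counted from the separated molecules. For this step the calculation has a barrier that comes to 12.7 kcal/mol in electronic energy above the separated molecules at ωB97M-V/def2-TZVP//B3LYP-D3(BJ)/def2-SVP in the gas phase.

Now the starting point. The two molecules also form a complex, and that minimum is a zero of its own. Counted from there, the saddle point has a barrier that comes to 13.4 kcal/mol in electronic energy above the complex of the two partners at ωB97M-V/def2-TZVP//B3LYP-D3(BJ)/def2-SVP in the gas phase. Note to self: keep the zero attached to a barrier whenever I copy one down. Now the same question for the method that made the geometries. Counted from the complex of the two partners the barrier in electronic energy at B3LYP-D3(BJ)/def2-SVP in the gas phase is 2.3 kcal/mol higher than counted from the separated molecules. Keep basis-set superposition in mind: with a double-zeta basis, partners that sit close use each other's basis functions, so the complex and the saddle point both come out a few kcal/mol too low relative to the separated molecules.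

Next question: how does the number move when the structures stay put and only the energy method changes? Side by side, with the saddle point and the minima on both sides kept as optimised at B3LYP-D3(BJ)/def2-SVP, the barrier in electronic energy above the separated molecules in the gas phase comes to 7.6 kcal/mol at B3LYP-D3(BJ)/def2-SVP, 13.3 kcal/mol at M06-2X/def2-TZVP, 10.2 kcal/mol at ωB97X-D/def2-SVP and 12.7 kcal/mol at ωB97M-V/def2-TZVP. Two shifts go in the notes as well. For the first, going from B3LYP-D3(BJ)/def2-SVP to M06-2X/def2-TZVP//B3LYP-D3(BJ)/def2-SVP, in electronic energy in the gas phase, raises the barrier, counted from the separated molecules, by 5.7 kcal/mol. For the second, going from B3LYP-D3(BJ)/def2-SVP to ωB97X-D/def2-SVP//B3LYP-D3(BJ)/def2-SVP, in electronic energy in the gas phase, raises the barrier, counted from the separated molecules, by 2.6 kcal/mol.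

Where does the step lead, once the ring has closed? The step has a reaction energy that comes to -60.9 kcal/mol in electronic energy between the minima at the two ends of the path at ωB97M-V/def2-TZVP//B3LYP-D3(BJ)/def2-SVP in the gas phase. It also has a reaction energy that comes to -61.7 kcal/mol in electronic energy between the minima at the two ends of the path at B3LYP-D3(BJ)/def2-SVP in the gas phase.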